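I start with the drawing. The fluoro member is `F[C:7]([CH:9]=[CH2:4])=[CH2:6].c1cc(C[CH:1]=[O:5])ccn1>>F[C:7]1=[CH:9][CH2:4][O:5][C@H:1](Cc2ccncc2)[CH2:6]1`. The methyl member takes `[CH2:4]=[CH:9][C:7](=[CH2:6])C` in place of `[CH2:4]=[CH:9][C:7](=[CH2:6])F`, and the aldehyde `[O:5]=[CH:1]Cc1ccncc1` stays as it is. Fluoro or methyl, that is the one change. The group sits on C7. C7 makes no new bond itself. It stands next to C6, and C6 is the carbon that bonds to the carbonyl carbon C1. The carbonyl carbon also carries a methylene linked to a pyridine ring, identical in both members. At the far end of the diene, C4 bonds to O5. Two bonds form, C6-C1 and C4-O5. The ring that closes has six atoms. C1-O5 drops to a single bond, and so do C6-C7 and C4-C9. C7-C9 rises to a double bond.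

What should the group on C7 do? The forecaster reasoned that the aldehyde would draw electron density from the diene at C6. It expected a methyl group to feed density toward C6 and steady positive charge on C7. The forecaster thought that fluorine would pull density out of the whole pi system. It argued that the fluorine lone pairs would offset part of that penalty. The forecaster concluded that the methyl member would have the lower barrier, and that the gap would stay moderate.

What follows is electronic energy at ωB97M-V/def2-TZVP on geometries from B3LYP-D3(BJ)/def2-SVP in the gas phase, with each barrier counted from the separated molecules, wherever nothing else is named. The blind forecast that the methyl member would have the lower barrier does not hold: the barrier in electronic energy above the separated molecules at ωB97M-V/def2-TZVP//B3LYP-D3(BJ)/def2-SVP in the gas phase for the fluoro member, 22.0 kcal/mol, is lower than that for the methyl member, 24.0 kcal/mol. As for the size of the gap, the blind forecast of 2.0 kcal/mol for the gap by which the methyl member would lie below the other, both barriers taken in electronic energy above the separated molecules at ωB97M-V/def2-TZVP//B3LYP-D3(BJ)/def2-SVP in the gas phase, came out 4.0 kcal/mol too large. In the calculation, the barrier in electronic energy above the separated molecules at ωB97M-V/def2-TZVP//B3LYP-D3(BJ)/def2-SVP in the gas phase of the fluoro member lies 2.0 kcal/mol below that of the methyl member. I check the barriers once again: computed on the geometries' own terms, the barrier in electronic energy above the separated molecules at B3LYP-D3(BJ)/def2-SVP in the gas phase for the fluoro member, 15.9 kcal/mol, is lower than that for the methyl member, 18.0 kcal/mol.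

Where does the step end? The calculation finds that the reaction energy in electronic energy between the separate, relaxed molecules of the two sides at ωB97M-V/def2-TZVP//B3LYP-D3(BJ)/def2-SVP in the gas phase for the methyl member, -29.8 kcal/mol, and that for the fluoro member, -29.0 kcal/mol, are about the same.

Now I go to the transition states. The reacting atoms form a ring of six atoms there, endo in both members. Charges are IAO charges and bond orders are Wiberg bond orders in the IAO basis, at B3LYP-D3(BJ)/def2-SVP. I commit to the overall position of each saddle point: the transition state is central in both members. The bond to ask about next is C6-C1, beside the varied group, and then C4-O5. How far has each come, and what do the atoms carry? The two members are about the same in the share of its change in bond order that C6-C1 has made, the share of its change in bond order that C4-O5 has made, the charge on C4, the charge on C1 and the charge on O5, all at the transition state. That leaves C6 itself, the atom next to the group. Here the charge on C6 at the transition state of the fluoro member, -0.34 e, is more negative than that at the transition state of the methyl member, -0.30 e.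

Does the charge on C6 go along with the barrier in this pair?

In this pair the lower barrier in electronic energy above the separated molecules at ωB97M-V/def2-TZVP//B3LYP-D3(BJ)/def2-SVP in the gas phase goes with the more negative charge on C6 at the transition state.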